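`Fc1c(F)c(F)c(S[C:3]([O:6][CH2:2][CH:9]=[CH2:4])=[S:1])c(F)c1F>>Fc1c(F)c(F)c(S[C:3](=[O:6])[S:1][CH2:4][CH:9]=[CH2:2])c(F)c1F`

`COC(=O)c1ccc(S[C:3]([O:6][CH2:2][CH:9]=[CH2:4])=[S:1])cc1>>COC(=O)c1ccc(S[C:3](=[O:6])[S:1][CH2:4][CH:9]=[CH2:2])cc1`

Read from left to right, both reactions drawn here are of one class: each is a [3,3] rearrangement of an O-allylic thiono compound to the S-allylic thiolo compound, drawn as one step.

The working part of the molecule is the same in the pentafluorophenyl member and the 4-(methoxycarbonyl)phenyl member: an allyl group sits on oxygen, and that oxygen, O6, is bonded to a thiocarbonyl carbon, C3, whose double bond goes to S1. Reading along the chain gives S1, C3, O6, C2, C9 and C4. C2 is the methylene carbon on oxygen, and C9 and C4 are the two alkene carbons. In both reactions S1-C4 forms and O6-C2 breaks. In the drawing, C3-O6 rises to a double bond, S1-C3 drops to a single bond, C2-C9 rises to a double bond and C9-C4 drops to a single bond.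

C3 also carries a second sulfur, one with no label, and this sulfur holds an aromatic ring. That ring is the one thing changed. In the pentafluorophenyl member, all five free ring carbons bear fluorine. In the 4-(methoxycarbonyl)phenyl member, the ring carries a methyl ester group opposite the sulfur. Either way the changed group stands further off: it is attached through the unlabelled sulfur, which stays on C3 from start to finish.

Each product has C3 as a carbonyl carbon, double-bonded to O6, between two sulfurs. One is the sulfur with the aromatic ring, and the other is S1, which now holds the allyl group through C4, with the alkene between C9 and C2.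

Which barrier is the lower is said only for gaps over 1.0 kcal/mol; the numbers compared are electronic energies in the gas phase; for either member a barrier is the height above the reactant at its lowest located minimum; one set of geometries, from B3LYP-D3(BJ)/def2-SVP, serves both levels. The members are compared by their boat transition states, and the chair ones are left out.

The pentafluorophenyl member comes to a barrier of 22.4 kcal/mol at B3LYP-D3(BJ)/def2-SVP, the 4-(methoxycarbonyl)phenyl member to one of 25.7 kcal/mol; between the two lies a gap of 3.3 kcal/mol, the pentafluorophenyl member being the lower.

At ωB97M-V/def2-TZVP the calculation gives 28.2 kcal/mol for the pentafluorophenyl member and 31.1 kcal/mol for the 4-(methoxycarbonyl)phenyl member; the gap is 2.9 kcal/mol, and the lower barrier is the pentafluorophenyl member's.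

Set against B3LYP-D3(BJ)/def2-SVP, ωB97M-V/def2-TZVP moves the pentafluorophenyl member's barrier by +5.8 kcal/mol and the 4-(methoxycarbonyl)phenyl member's by +5.4 kcal/mol; the gap, the 4-(methoxycarbonyl)phenyl member's barrier less the pentafluorophenyl member's, goes from +3.3 kcal/mol to +2.9 kcal/mol: a move of 0.4 kcal/mol.

Among 143 counted pairs that 121 reactions of the class form, 5.1 kcal/mol is the median size of a barrier's move and 0.4 kcal/mol that of a gap's; eight of ten gaps move by 0.8 kcal/mol or less; the order that is called at B3LYP-D3(BJ)/def2-SVP, in 79 pairs, stands at ωB97M-V/def2-TZVP in 68, is turned round in none and is too close to call in 11; the count holds this pair too.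

When a further pair of the class is taken up, the gap at ωB97M-V/def2-TZVP is usually found within 0.8 kcal/mol of the gap at B3LYP-D3(BJ)/def2-SVP; against a gap's 0.4 kcal/mol, a barrier's own median move is 5.1 kcal/mol: twice as much or more; the 0.8 kcal/mol comes from the spread of the gaps' moves and holds nothing of the error of either level.

This pair's own move of the gap, 0.4 kcal/mol, lies within the 0.8 kcal/mol of eight in ten; the pentafluorophenyl member has the lower barrier at B3LYP-D3(BJ)/def2-SVP and at ωB97M-V/def2-TZVP alike: the order holds.

How often such an estimate holds was counted on some computed cases of the class; for further cases it may hold less often.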